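`O=[C:8]=[CH:9]Cl.Fc1cc(F)cc([CH:2]=[O:5])c1`

Which bonds have to be made and broken among C9, C8, C2 and O5 in `O=[C:8]=[CH:9]Cl.Fc1cc(F)cc([CH:2]=[O:5])c1>>O=[C:8]1[C@H:9](Cl)[C@@H:2](c2cc(F)cc(F)c2)[O:5]1`, and what margin do I keep on a further step of this sort?

As drawn, from left to right, this step is a [2+2] cycloaddition of a ketene with a carbonyl compound to a beta-lactone.

On the left, C9 of the ketene carries a chlorine and a hydrogen, and C8 is the carbon bearing the terminal oxygen, with C9-C8 drawn as a double bond. The other molecule is a benzaldehyde: C2 is the aldehyde carbon, with its hydrogen, double-bonded to O5 and joined to a benzene ring that has fluorine on both carbons meta to C2. On the right stands one molecule. C9-C2 is a new bond, and it joins the chlorine-bearing carbon of the ketene to the aldehyde carbon. C8-O5 is a new bond as well, and it joins the ketene carbon that bears oxygen to the aldehyde oxygen. These links close a four-membered ring of C8, C9, C2 and O5. No bond is drawn as broken. C9-C8 drops to a single bond, and C2-O5 drops to a single bond. In the product, C8 is a lactone carbonyl carbon with O5 as the ring oxygen. C9 and C2 are stereocentres, each with its configuration as drawn.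

The comparison is of electronic energies in the gas phase; one set of geometries, optimised at B3LYP-D3(BJ)/def2-SVP, serves both levels; by reaction energy is meant the difference between the separate, relaxed molecules of the two sides. For this step the calculation gives a reaction energy of -33.4 kcal/mol at B3LYP-D3(BJ)/def2-SVP and of -28.1 kcal/mol at B3LYP-D3(BJ)/def2-TZVP: the reaction energy shifts by +5.3 kcal/mol. For this class (383 counted steps), the shift has a median of +6.3 kcal/mol, eight of ten from +5.4 kcal/mol to +7.4 kcal/mol; this step, one of those counted, lies under that span. For a further step in this class, the estimate of the reaction energy at B3LYP-D3(BJ)/def2-TZVP is the value at B3LYP-D3(BJ)/def2-SVP plus 6.3 kcal/mol, give or take 1.1 kcal/mol, that span's farthest reach from its median; the margin is on the shift between the two levels alone, not on how accurate either level is. This step by the rule: -33.4 kcal/mol plus 6.3 kcal/mol comes to -27.1 kcal/mol; the value computed at B3LYP-D3(BJ)/def2-TZVP is -28.1 kcal/mol, 1.0 kcal/mol away, inside the margin; since the margin is the span's longer side, a step beyond the end nearer the median can still lie inside it. B3LYP-D3(BJ)/def2-TZVP puts this step's reaction energy too high: on the same geometries ωB97M-V/def2-TZVP gives -35.2 kcal/mol.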